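The forecaster could see the drawn structures, the bonds that change, the level and the medium; it could see no number of the calculation. Let us put on the board what it had: `C1[C@H]2O[C@H]2[C@H:6]1[OH:7]>>[H][H].C1[C@H]2O[C@H]2[C:6]1=[O:7]`.

We read this slowly, as drawn. On the left stands one molecule, a four-membered carbon ring fused along one edge to a three-membered ring that holds an oxygen. C6 is a carbon of the four-membered ring, bonded to a carbon of the three-membered ring and to the ring methylene, and it bears H6 and the hydroxyl group O7-H7. On the right stand molecular hydrogen and a ketone with the same fused rings. C6-H6 breaks, O7-H7 breaks, and H7-H6 forms. O7-C6 rises to a double bond. The reacting atoms H6, C6, O7 and H7 form a ring of four atoms at the transition state.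

What should a chemist make of that with only a pen in hand? The forecaster reasoned that nothing would assist this step, with no base for the hydroxyl proton and no acceptor for the hydride. It thought that the two hydrogens would have to reach bonding distance while both were still partly attached to their heavy atoms. The forecaster judged four-center eliminations of this kind to be intrinsically expensive. It argued that a trigonal carbonyl carbon at C6 inside the four-membered ring would destabilize the ketone. The forecaster reasoned that the step would be substantially endothermic, so that the transition state should sit toward the product side. It expected H7-H6 to be largely formed there and C6-H6 to be well on the way to rupture. A late transition state was expected, along with a definite figure for the barrier and for each of those two distances.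

Now we turn to the calculation. One convention goes on the board: energies are given in electronic energy at M06-2X/def2-TZVP//B3LYP-D3(BJ)/def2-SVP in the gas phase, unless something else is named, and a barrier is counted from the minimum at the reactant end of the path.

How high is the climb? The calculation gives a 92.3 kcal/mol barrier in electronic energy above the minimum at the reactant end of the path at M06-2X/def2-TZVP//B3LYP-D3(BJ)/def2-SVP in the gas phase. The blind forecast of 88.0 kcal/mol for the barrier in electronic energy above the minimum at the reactant end of the path at M06-2X/def2-TZVP//B3LYP-D3(BJ)/def2-SVP in the gas phase was 4.3 kcal/mol too low. Beside it we note a reaction energy of 21.3 kcal/mol in electronic energy between the minima at the two ends of the path at M06-2X/def2-TZVP//B3LYP-D3(BJ)/def2-SVP in the gas phase.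

Next we go to the saddle point itself, which has a single imaginary frequency of 2249i cm-1. Let us see how that mode moves the atoms. H7-H6 makes up 44% of the stretching of the three forming and breaking bonds in the imaginary mode, and O7-H7 makes up 43% of the stretching of the three forming and breaking bonds in the imaginary mode. C6-H6 makes up 12% of the stretching of the three forming and breaking bonds in the imaginary mode.

Now we draw the geometry, one bond at a time. For the bond that leaves carbon, we write C6-H6 measuring 1.11 Å at the reactant end of the path, and then C6-H6 measuring 1.50 Å at the transition state. The forecast of 1.50 Å for C6-H6 was exactly right, which counts as a hit.

The new bond between the two hydrogens is the next one on the board. The path ends with H7-H6 measuring 0.76 Å at the product end of the path, and the saddle point has H7-H6 measuring 1.03 Å at the transition state. The forecast of 1.00 Å for H7-H6 was 0.03 Å too short, which counts as a hit.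

The hydroxyl bond completes the set of three, with O7-H7 measuring 0.97 Å at the reactant end of the path, and then O7-H7 measuring 1.35 Å at the transition state.

Distances alone give us only part of the story, and we want a second yardstick. Here is ours: by bond order is meant the Wiberg bond order in the IAO basis, by charge the IAO charge, at B3LYP-D3(BJ)/def2-SVP. Around the ring of reacting atoms we find a bond order of 0.26 for H7-H6 at the transition state, a bond order of 0.36 for C6-H6 and a bond order of 0.20 for O7-H7. The two bonds that leave the heavy atoms can be set side by side: the bond order of O7-H7 at the transition state, 0.20, is smaller than that of C6-H6, 0.36. Between the heavy atoms themselves we have a bond order of 1.22 for O7-C6 at the transition state.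

Let us also mark the charges beside the atoms that take part. H6 shows 0.10 e on H6 at the reactant end of the path, and then -0.09 e on H6 at the transition state. Its partner shows 0.34 e on H7 at the reactant end of the path, and then 0.36 e on H7 at the transition state. The carbon has 0.09 e on C6 at the reactant end of the path, and then 0.31 e on C6 at the transition state. The oxygen has -0.51 e on O7 at the reactant end of the path, and then -0.58 e on O7 at the transition state.

How far has each bond come? H7-H6 has made 26% of its change in bond order. By this measure, it is less fully formed than the forecaster expected. C6-H6 has made 61% of its change in bond order, and O7-H7 has made 77% of its change in bond order. At the transition state, C6-H6 is further along than H7-H6, and O7-H7 is further along than H7-H6 at the transition state. The three forming and breaking bonds have made 55% of their change in bond order on average at the transition state. Along the path the bonds change in one stage.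

That brings us to the position of the saddle point on the path. The blind forecast that the transition state would be late does not hold: the saddle point is central.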